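Which groups sit on the reacting atoms in `C/[N:2]=[C:8](\c1ccc(-c2cccc(Cl)c2)cc1)[N:5]=[N+:4]=[N-:3]>>C[n:2]1[c:8](-c2ccc(-c3cccc(Cl)c3)cc2)[n:5][n:4][n:3]1`? N2 carries a methyl group and is joined by a double bond to C8. C8 carries two other groups: a phenyl ring and the azide chain, which it holds through N5. The phenyl ring bears, para to C8, a second phenyl ring, and this second ring has a chlorine meta to the link between the two rings. The chain runs N5, N4, N3, all joined by double bonds as drawn, with a formal positive charge on N4 and a formal negative charge on N3.

Which atom of the chain can bond to N2? N5 is already joined to C8, and N3 stands at the open end. Walking from N2 along the skeleton, one passes C8, N5 and N4 and arrives at N3, so a bond between N2 and N3 joins the two ends and closes a ring. The product `Cn1nnnc1-c1ccc(-c2cccc(Cl)c2)cc1` holds that ring: five members, four of them nitrogen and one carbon.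

What becomes of the bonds? N2-N3 forms, the one new bond of the step. Nothing breaks: each atom of the chain stays joined to its neighbour. N2-C8 and N5-N4 drop to single bonds, and C8-N5 gains double-bond character. The product as drawn carries no formal charges. The methyl group stays on N2 and the substituted phenyl ring stays on C8, and both phenyl rings stand between the chlorine and C8.

How high is the saddle point on the way from the open chain to the ring?

Each number in a solvent rests on single points at the gas-phase geometries, in electronic energy at B3LYP-D3(BJ)/def2-SVP, and is set against the gas phase; the barrier is counted from the minimum at the reactant end of the path; up to 0.5 kcal/mol counts as about the same. The calculation finds a barrier of 13.0 kcal/mol in the gas phase for this ring closure. With the conductor-like model, acetonitrile lowers the barrier by 0.6 kcal/mol; toluene lowers it by 0.3 kcal/mol: the second counts as about the same as in the gas phase. With SMD, acetonitrile lowers the barrier by 1.3 kcal/mol; toluene lowers it by 0.9 kcal/mol. The two continuum models part most for acetonitrile: SMD gives a barrier 0.7 kcal/mol lower than the conductor-like model.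

The charges are IAO charges. The labelled atoms are the methyl-bearing N2, the carbon C8 with its phenyl ring, and the azide nitrogens N5, N4 and N3; at them N2-N3 forms, N2-C8 and N5-N4 drop to single bonds, C8-N5 gains double-bond character and N4-N3 changes its bond order. The labelled atoms bear 0.24 e less charge, whatever its sign, at the transition state than at the reactant end of the path. In every 100 steps computed alike whose labelled atoms bear over 0.10 e less charge, signs aside, at the transition state, acetonitrile in the conductor-like model lowers the barrier in 31, raises it in 34 and leaves it about the same in 35: this step belongs to the 31 with the lower barrier; in SMD acetonitrile lowers this step's barrier.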